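We begin at the reactant end of the path, before any bond has started to change. You have two separate molecules there, and this is the whole change as drawn: `[N-:2]=[N+:9]=[O:3].CO[C:6]1=[CH:7]CCCC1>>CO[C@:6]12CCCC[C@H:7]1[N:2]=[N:9][O:3]2`. As drawn, from left to right, this step is a 1,3-dipolar cycloaddition of nitrous oxide to an alkene.

What does the left-hand molecule look like? It is a chain of three atoms, N2 bonded to N9 and N9 bonded to O3, with both links drawn as double bonds. N2 carries a formal negative charge, N9 a formal positive charge, and O3 none. The two end atoms, N2 and O3, are the ones that take up new partners; N9, in the middle, gains no new bond.

And the other molecule? It is a ring of six carbon atoms with one double bond, C6-C7. C6 carries a methoxy group through its oxygen and bears no hydrogen. C7 carries one hydrogen and no other substituent. The rest of the ring is four methylene groups, one of them next to C6 and one next to C7.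

Which atom goes to which? Read the labels on the right-hand side. O3 ends up on C6, the carbon with the methoxy group: O3-C6 forms. N2 ends up on C7, the carbon with the hydrogen: N2-C7 forms. Those are the two new bonds. O3-N9 drops to a single bond, and C6-C7 drops to a single bond. The formal charges on N2 and N9 are gone in the product as drawn.

What do you have at the product end? C6 holds the methoxy oxygen, O3, C7 and a ring methylene, so C6 bears two oxygen atoms. C7 holds N2, C6, a ring methylene and its hydrogen. A new ring runs from C6 through O3, N9, N2 and C7 back to C6, and it shares C6-C7 with the six-membered carbon ring.

And between the two ends? At the saddle point the reacting atoms form a ring of five atoms: O3, N9, N2, C7 and C6.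

Counted from the complex of the two partners, the energies are electronic, at B3LYP-D3(BJ)/def2-SVP in the gas phase; how far a bond has come is measured by the share made of its change in Wiberg bond order from end to end of the path. This step's barrier is 23.9 kcal/mol and its reaction energy -8.1 kcal/mol. The saddle point in numbers: O3-C6 2.24 Å (bond order 0.23) and N2-C7 1.98 Å (bond order 0.46). There the two forming bonds have come 36% of their way on the mean; in its class, 71 steps computed alike, the median is 42% and eight of ten lie between 39% and 46%: this step lies under the lower end of that span. Of these steps the half with a reaction energy of +0.9 kcal/mol or under has its saddle points at a median of 40%, the other half at 44%: in this class the bonds have come less far at the saddle points of the steps with the lower reaction energies; this step is of the half with the lower reaction energies. Taken class by class, 87 classes computed alike: the classes' saddle points lie at a median of 27% in the third with the most downhill median reaction energies (-107.9 kcal/mol to -31.5 kcal/mol), 39% in the middle third, 51% in the third at the uphill end (-9.5 kcal/mol to +39.7 kcal/mol); this step's class, at +0.9 kcal/mol, belongs to the last third; for related steps textbooks know this direction, the more downhill the earlier the saddle point, as the Hammond postulate. A next step of this step's class has 4 points to allow for around the class's median: eight of ten or more of its steps keep within that; less far the lower that next step's reaction energy. On the same geometries the more reliable ωB97M-V/def2-TZVP gives this step a barrier of 28.4 kcal/mol and a reaction energy of -15.8 kcal/mol. At ωB97M-V/def2-TZVP the median reaction energy for this step's class would be about -5 kcal/mol in place of +0.9 kcal/mol, so over half of the steps counted for it are downhill, not uphill.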